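The forecaster thought first of an alkyl shift from nitrogen to carbon joined to the opening of a three-membered ring. The drawn structures show what changes between `CC[CH2:1][N:4]1[CH2:7][CH2:6]1` and `CC[CH2:1][CH2:7][N:4]=[CH2:6]`. In the reactant C1 is the methylene group of the propyl chain on N4, and N4, C7 and C6 make up the three-membered ring. In the product C1 is bonded to C7, the ring is gone, and N4 carries a double bond to C6. Three bonds are made or lost: C1-C7 forms, C7-C6 breaks and C1-N4 breaks. The reacting atoms C1, N4, C6 and C7 form a ring of four atoms at the transition state.

On the barrier, the forecaster reasoned that a saturated migrating carbon would have neither a lone pair nor a pi system to support a bridged arrangement. It reasoned that the ethyl chain on C1 should offer only weak help to any partial positive charge, and that the nitrogen lone pair should help somewhat by reaching toward C6. A three-bond change through a cramped, bridged arrangement was expected to be costly in the gas phase, and the guessed barrier was set accordingly.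

On the geometry, the forecaster pictured C1 bridging between N4 and C7, and it expected the bond from C1 to N4 to be stretched but not gone. The forecaster argued that the double bond to C6 could arise only once the ring was essentially open, so that the ring bond C7-C6 should be stretched even further than C1-N4. The forecaster judged that a product-favouring energy balance and an inherently difficult rearrangement would offset each other, and it concluded that the transition state should be central.

The saddle point and the energies at B97-D3/def2-mSVP are those of the data set of Grambow, Pattanaik and Green: electronic energies in the gas phase, each side as the set optimised it. The set checked that the motion of the imaginary mode fits the bonds that change and reports no path followed down from the saddle point. Bond orders (Wiberg, IAO basis) and IAO charges are ours, at B3LYP-D3(BJ)/def2-SVP on the set's geometries, as is any energy named at that level.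

The geometry comes next. In the reactant the calculation gives C1-N4 measuring 1.46 Å in the reactant and C7-C6 measuring 1.49 Å. The saddle point shows lengths of 1.89 Å for C1-C7 and 1.52 Å for C7-C6 and 1.98 Å for C1-N4 at the transition state. The bond orders describe the same picture: the calculation gives a C1-C7 bond order of 0.53, a C1-N4 bond order of 0.36 and a C7-C6 bond order of 0.88. For the bond that becomes the double bond it gives an N4-C6 bond order of 1.15. On how far each has come: C1-N4 has made 64% of its change in bond order, and C7-C6 has made 12% of its change in bond order. For the new carbon-carbon bond, C1-C7 has made 53% of its change in bond order. As an overall figure, on average the three forming and breaking bonds stand at 43% of their change in bond order. The charge on nitrogen is given as -0.27 e on N4 in the reactant and -0.44 e on N4 at the transition state.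

The energies come after the geometry. The calculation gives a barrier of 89.2 kcal/mol above the reactant. For the balance between the two sides it gives a reaction energy of -14.8 kcal/mol. The way back has a reverse barrier of 104.0 kcal/mol above the product.

The verdicts are taken item by item. On the bond from the migrating carbon to nitrogen: the blind forecast of 2.05 Å for C1-N4 at the transition state was 0.07 Å too long, which counts as a hit. On the ring bond: the forecast of 2.15 Å for C7-C6 was 0.63 Å too long. On the position of the saddle point: the blind forecast that the transition state would be central holds: the saddle point is central. On the height of the climb: the blind forecast of 68.0 kcal/mol for the barrier was 21.2 kcal/mol too low.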